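`C/[N+:9]([O-:6])=[CH:7]/c1ccc(Cl)cc1.FC(F)(F)OC[C:1]#[CH:4]`

The bonds to make are C7-C1 and O6-C4, in this reaction: `C/[N+:9]([O-:6])=[CH:7]/c1ccc(Cl)cc1.FC(F)(F)OC[C:1]#[CH:4]>>C[N:9]1[O:6][CH:4]=[C:1](COC(F)(F)F)[C@H:7]1c1ccc(Cl)cc1`. C7 carries the chlorophenyl ring, and N9 carries the methyl group and O6. In the alkyne, C4 is the end carbon with its hydrogen, and C1 carries the methylene group bonded to the oxygen of the trifluoromethyl ether. Nothing comes apart as drawn: C7-N9 drops to a single bond, and the triple bond C1-C4 ends up as a double bond. The new ring of the product has five atoms: N9, O6, C4, C1 and C7.

The step drawn here, read from left to right, is a 1,3-dipolar cycloaddition of a nitrone to an alkyne.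

A barrier in a paper is always a barrier at some level, and anyone planning a reaction wants to know how much hangs on that. How high is the barrier for this step? How far apart do the levels put it? The saddle point and the minima on both sides were optimised at B3LYP-D3(BJ)/def2-SVP in gas phase, and every other level here is a single point on those geometries. At that saddle point the reacting atoms form a ring of five atoms. The level is B3LYP-D3(BJ)/def2-SVP in the gas phase, the energies are given in electronic energy and a barrier is counted from the separated molecules, unless something else is named.

The geometry's own level puts the step at a 5.7 kcal/mol barrier at B3LYP-D3(BJ)/def2-SVP in the gas phase, in electronic energy, above the separated molecules. The first single point gives a 15.3 kcal/mol barrier at B3LYP/6-31G(d)//B3LYP-D3(BJ)/def2-SVP in the gas phase, in electronic energy, above the separated molecules. The next one brings a 10.0 kcal/mol barrier at M06-2X/6-311+G(d,p)//B3LYP-D3(BJ)/def2-SVP in the gas phase, in electronic energy, above the separated molecules. Two single points remain, one functional with two basis sets. The first of these two yields an 11.8 kcal/mol barrier at ωB97X-D/6-311+G(d,p)//B3LYP-D3(BJ)/def2-SVP in the gas phase, in electronic energy, above the separated molecules. The second yields a 7.9 kcal/mol barrier at ωB97X-D/def2-SVP//B3LYP-D3(BJ)/def2-SVP in the gas phase, in electronic energy, above the separated molecules.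

Now the reaction energies, taken in the same order. For the whole step, the geometry's own level has a reaction energy of -49.7 kcal/mol at B3LYP-D3(BJ)/def2-SVP in the gas phase, in electronic energy, between the separate, relaxed molecules of the two sides. The first single point has a reaction energy of -42.3 kcal/mol at B3LYP/6-31G(d)//B3LYP-D3(BJ)/def2-SVP in the gas phase, in electronic energy, between the separate, relaxed molecules of the two sides. Next comes a reaction energy of -49.7 kcal/mol at M06-2X/6-311+G(d,p)//B3LYP-D3(BJ)/def2-SVP in the gas phase, in electronic energy, between the separate, relaxed molecules of the two sides. The pair that shares a functional opens with a reaction energy of -50.0 kcal/mol at ωB97X-D/6-311+G(d,p)//B3LYP-D3(BJ)/def2-SVP in the gas phase, in electronic energy, between the separate, relaxed molecules of the two sides. It closes with a reaction energy of -56.2 kcal/mol at ωB97X-D/def2-SVP//B3LYP-D3(BJ)/def2-SVP in the gas phase, in electronic energy, between the separate, relaxed molecules of the two sides.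

What separates each barrier from the one at the geometry's own level? Take the first single point again: going from B3LYP-D3(BJ)/def2-SVP to B3LYP/6-31G(d)//B3LYP-D3(BJ)/def2-SVP, in electronic energy in the gas phase, raises the barrier, counted from the separated molecules, by 9.6 kcal/mol. For the next one, going from B3LYP-D3(BJ)/def2-SVP to M06-2X/6-311+G(d,p)//B3LYP-D3(BJ)/def2-SVP, in electronic energy in the gas phase, raises the barrier, counted from the separated molecules, by 4.3 kcal/mol. Then comes the pair that shares a functional, and here going from B3LYP-D3(BJ)/def2-SVP to ωB97X-D/6-311+G(d,p)//B3LYP-D3(BJ)/def2-SVP, in electronic energy in the gas phase, raises the barrier, counted from the separated molecules, by 6.1 kcal/mol. For the last single point, going from B3LYP-D3(BJ)/def2-SVP to ωB97X-D/def2-SVP//B3LYP-D3(BJ)/def2-SVP, in electronic energy in the gas phase, raises the barrier, counted from the separated molecules, by 2.2 kcal/mol.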